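Student: What happens, bond by bond, in `COC[c:4]1nc[cH:8][n:5][n:7]1.CO[C:9]#[CH:6]>>COC[c:4]1nc[cH:8][cH:6][c:9]1OC.[N:5]#[N:7]`?

Tutor: Start with the bonds that have to be made and broken. C4-C9 and C8-C6 form, and C4-N7 and N5-C8 break. Now read the partners. The ring of `COC[c:4]1nc[cH:8][n:5][n:7]1` has six atoms, three of them nitrogen. N5 and N7 are neighbours in that ring. C4 carries the methoxymethyl group and is bonded to N7, and C8 carries a hydrogen and is bonded to N5. In `[CH:6]#[C:9]OC`, C9 carries the methoxy group, C6 carries a hydrogen, and a triple bond joins the two. With C4 joined to C9, the methoxy group comes to stand on the carbon next to the one with the methoxymethyl group in `COCc1ncccc1OC`. N5 and N7 leave as `N#N`. The new ring has six atoms again, one of them nitrogen. That is all the drawing tells us: it shows the two ends and leaves the way between them open.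

As drawn, from left to right, this step is a Diels-Alder reaction of a triazine or pyridazine with an alkyne in which dinitrogen leaves in the same kinetic step. From the saddle point the path followed at this level leads down to the aromatic ring and dinitrogen and passes the bicyclic adduct's geometry without stopping at a minimum.

Let us walk along the path slowly, and for that the numbers need a convention. Unless something else is named, an energy here is an electronic energy at B3LYP-D3(BJ)/def2-SVP in the gas phase and a barrier is counted from the complex of the two partners. Bond orders are Wiberg bond orders in the IAO basis.

Take the atoms C4 and C9, then C8 and C6, and keep the ring bonds C4-N7 and N5-C8 in view: the point at 2% of the stretch of the path in which the bonds change has an electronic energy at B3LYP-D3(BJ)/def2-SVP in the gas phase of 19.3 kcal/mol above the complex of the two partners, with 2.51 Å for C4-C9 (bond order 0.08), 2.46 Å for C8-C6 (0.09), 1.35 Å for C4-N7 (1.37), 1.34 Å for N5-C8 (1.43).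

Where does the transition state lie? The transition state comes at 16% of the stretch of the path in which the bonds change. How high is it? The climb comes out as a 26.5 kcal/mol barrier above the complex of the two partners, in electronic energy at B3LYP-D3(BJ)/def2-SVP in the gas phase. Beside it stands a 28.2 kcal/mol barrier above the complex of the two partners, in electronic energy at ωB97M-V/def2-TZVP//B3LYP-D3(BJ)/def2-SVP in the gas phase. How far have the four bonds moved by then? The four forming and breaking bonds have made 19% of their change in bond order at the transition state, on average: by that measure (under 40% early, over 60% late) it is early; where it lies on the way, in per cent of the stretch, is another measure.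

Do the bonds change together or one after the other? Along the path C4-N7 lags behind C4-C9, and along the path N5-C8 lags behind C8-C6. Now the two bonds at C4 in numbers: C4-C9 has made half of its change by 29% of the stretch of the path in which the bonds change, and C4-N7 has made half of its change by 69% of that stretch. For the two bonds that break, along the path N5-C8 and C4-N7 change together. The path runs in two stages through a single transition state, with no minimum between them.

Return to N5 and N7 and their links to C8 and C4: the point at 98% of the stretch of the path in which the bonds change has an electronic energy at B3LYP-D3(BJ)/def2-SVP in the gas phase of 69.3 kcal/mol below the complex of the two partners, with 1.43 Å for C4-C9 (bond order 1.22), 1.41 Å for C8-C6 (1.35), 2.24 Å for C4-N7 (0.11), 2.29 Å for N5-C8 (0.10). The point at 98% of that stretch is not the path's end: its energy stands 33.2 kcal/mol above the minimum at the product end of the path. The whole step has a reaction energy of -102.5 kcal/mol between the minima at the two ends of the path, in electronic energy at B3LYP-D3(BJ)/def2-SVP in the gas phase.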